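Let us stand at the board and read the drawing: `c1ccc([C:3]#[N+:8][N-:6][CH:7]=[O:5])cc1>>c1ccc(-[c:3]2[o:5][cH:7][n:6][n:8]2)cc1`. On the left, a phenyl group sits on C3, and C3 is triply bonded to N8. N8 carries the formal positive charge and is joined to N6, which carries the formal negative charge. Next to N6 sits the formyl group: C7, with its hydrogen, doubly bonded to O5. So the chain runs C3, N8, N6, C7, O5, with the phenyl group on one end atom and the oxygen as the other end atom. N8 and N6 stand in the middle of that chain and bear no group of their own.

As drawn, from left to right, this step is a ring closure of an N-acyl nitrile imine to a 1,3,4-oxadiazole.

The product as drawn holds a five-membered ring, with the phenyl group outside it, and it carries no formal charges. The hydrogen stays on C7, and the phenyl group stays on C3. Reading across the arrow, C3-O5 forms. On the same drawing, C7-O5 drops to a single bond and N6-C7 rises to a double bond, while C3-N8 is drawn triple on the left and double on the right.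

We fix our terms now. The level is B3LYP-D3(BJ)/def2-SVP in the gas phase and the energies are given in electronic energy, unless something else is named; a barrier is counted from the minimum at the reactant end of the path. Charges are IAO charges and bond orders are Wiberg bond orders in the IAO basis. Along the path the bonds change in one stage.

Three matters are open for us: the height of the barrier, the place of the transition state along the path, and the progress of C3-O5 from one point to another. We keep our eyes on C3 and O5. How long is C3-O5 on the climb, and how high does the energy stand there? 25% into the stretch of the path in which the bonds change, the electronic energy at B3LYP-D3(BJ)/def2-SVP in the gas phase stands at 6.5 kcal/mol above the minimum at the reactant end of the path; C3-O5 is 2.35 Å long (bond order 0.20).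

Now the saddle point. Where does the transition state lie? The transition state lies at 27% of the stretch of the path in which the bonds change. How far has the bond change come at that saddle point? Judged by how far the bond change has come at the transition state, 16% (under 40% early, over 60% late), the transition state is early; the per cent of the stretch says where it lies on the way, which is another measure. And how high is the saddle point itself? The calculation gives a 6.6 kcal/mol barrier in electronic energy above the minimum at the reactant end of the path at B3LYP-D3(BJ)/def2-SVP in the gas phase. Right beside it stands a 4.9 kcal/mol barrier in electronic energy above the minimum at the reactant end of the path at ωB97M-V/def2-TZVP//B3LYP-D3(BJ)/def2-SVP in the gas phase.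

Where does C3-O5 reach the midpoint of its change? C3-O5 reaches half of its change at 62% of the stretch of the path in which the bonds change.

We look once again at C3 and O5, the two atoms that close the ring. 74% into the stretch of the path in which the bonds change, the electronic energy at B3LYP-D3(BJ)/def2-SVP in the gas phase stands at 6.7 kcal/mol below the minimum at the reactant end of the path; C3-O5 is 1.76 Å long (bond order 0.71). The point at 74% of that stretch is not the path's end: its energy stands 24.9 kcal/mol above the minimum at the product end of the path. The step as drawn comes out with a -31.6 kcal/mol reaction energy in electronic energy between the minima at the two ends of the path at B3LYP-D3(BJ)/def2-SVP in the gas phase. This step's reaction energy is better taken from ωB97M-V/def2-TZVP, which on the same geometries gives -40.7 kcal/mol.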